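The reaction drawn as `Clc1ccccc1[N:5]=[N+:2]=[N-:4].CO/[CH:3]=[CH:6]/C=O>>CO[C@H:3]1[N:5](c2ccccc2Cl)[N:2]=[N:4][C@@H:6]1C=O` joins an aryl azide to the enal `CO/[CH:3]=[CH:6]/C=O` and closes a five-membered ring. As drawn, C3 carries a methoxy group, C6 carries an aldehyde group, and the aryl ring stands on N5. Two bonds form, N5-C3 and N4-C6. C3-C6 drops to a single bond, and N5-N2 drops to a single bond. The one change lies on the aryl ring, on neither of the atoms that gain a bond. In the 2-chlorophenyl member, `[N-:4]=[N+:2]=[N:5]c1ccccc1Cl`, the chlorine stands on the ring carbon adjacent to the one bonded to N5. In the 3-chlorophenyl member, `[N-]=[N+]=Nc1cccc(Cl)c1`, one ring carbon lies between those two positions.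

The forecaster reasoned that the meta chlorine would act through induction alone. It expected the ortho chlorine to twist the aryl ring out of the plane of the azide. That twist should weaken conjugation between ring and azide, and bending the azide should then cost less in the transition state. The forecaster judged that the ring could rotate to keep the chlorine away from the methoxy group. The forecaster concluded that the 2-chlorophenyl member would have the lower barrier, with a small advantage.

What follows is electronic energy at ωB97M-V/def2-TZVP on geometries from B3LYP-D3(BJ)/def2-SVP in the gas phase, with each barrier counted from the separated molecules, wherever nothing else is named. The blind forecast that the 2-chlorophenyl member would have the lower barrier holds: the barrier in electronic energy above the separated molecules at ωB97M-V/def2-TZVP//B3LYP-D3(BJ)/def2-SVP in the gas phase for the 3-chlorophenyl member, 20.0 kcal/mol, is higher than that for the 2-chlorophenyl member, 18.3 kcal/mol. Now the size of the gap. The blind forecast of 1.2 kcal/mol for the gap by which the 2-chlorophenyl member would lie below the other, both barriers taken in electronic energy above the separated molecules at ωB97M-V/def2-TZVP//B3LYP-D3(BJ)/def2-SVP in the gas phase, came out 0.5 kcal/mol too small, which counts as a hit. The calculation finds that the barrier in electronic energy above the separated molecules at ωB97M-V/def2-TZVP//B3LYP-D3(BJ)/def2-SVP in the gas phase of the 2-chlorophenyl member lies 1.7 kcal/mol below that of the 3-chlorophenyl member.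

Attention turns to the transition states. Charges are IAO charges and bond orders are Wiberg bond orders in the IAO basis, at B3LYP-D3(BJ)/def2-SVP. At each transition state the reacting atoms form a ring of five atoms, and the carbonyl group on C6 is s-cis. The aryl ring stands on N5. The bond to ask about is therefore N5-C3, and then N4-C6 at the other end of the azide. The two members are about the same in the share of its change in bond order that N5-C3 has made, the share of its change in bond order that N4-C6 has made, the charge on N5, the charge on N4, the charge on C3 and the charge on C6, all at the transition state. As for the position on the path, the transition state is early in both members.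

The step ends in the rings `CO[C@@H]1[C@@H](C=O)N=NN1c1ccccc1Cl` and `CO[C@@H]1[C@@H](C=O)N=NN1c1cccc(Cl)c1`. For these two end points, the reaction energy in electronic energy between the separate, relaxed molecules of the two sides at ωB97M-V/def2-TZVP//B3LYP-D3(BJ)/def2-SVP in the gas phase for the 2-chlorophenyl member, -26.1 kcal/mol, is lower than that for the 3-chlorophenyl member, -24.6 kcal/mol. The method that supplied the geometries can be asked about the barriers too. The barrier in electronic energy above the separated molecules at B3LYP-D3(BJ)/def2-SVP in the gas phase for the 3-chlorophenyl member, 13.3 kcal/mol, and that for the 2-chlorophenyl member, 12.9 kcal/mol, are about the same.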